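Bonds to make and break, read off `Clc1cccc([C@H:3]2[CH:8]=[CH:5][CH:2]=[CH:4]2)c1>>Clc1cccc([C:3]2=[CH:8][CH:5]=[CH:2][CH2:4]2)c1`: H3-C4 and H3-C3. As drawn, from left to right, this step is a [1,5]-sigmatropic hydrogen shift.

The reactant is one neutral molecule, a cyclopentadiene with a chlorophenyl ring on its saturated carbon. Going round the five-membered carbon ring, the atoms run C3, C8, C5, C2, C4 and back to C3. C3 is the saturated one. It bears H3 and the chlorophenyl ring, and its ring neighbours are C8 and C4. The chlorine stands meta to the aryl carbon joined to C3. C8, C5, C2 and C4 bear one hydrogen each. The drawing has two ring double bonds, C8-C5 and C2-C4, linked by the single bond C5-C2.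

Now the changes, all in the same step. H3-C3 breaks and H3-C4 forms. C4 is bonded directly to C3, so H3 ends up on the neighbouring ring atom. C3-C8 rises to a double bond, and C5-C2 rises to a double bond. C8-C5 drops to a single bond, and C2-C4 drops to a single bond. The ring keeps its five atoms, since no carbon-carbon bond forms or breaks outright. No second molecule takes part, and no formal charge appears on either side.

New in the product, `Clc1cccc([C:3]2=[CH:8][CH:5]=[CH:2][CH2:4]2)c1`: C4 is now a methylene carbon, bearing the former H3 and the hydrogen it already had. C3 bears no hydrogen now, and the chlorophenyl ring is attached to a double-bonded ring carbon.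

Both barriers are electronic energies in the gas phase, counted from the reactant at its lowest located minimum, on geometries from B3LYP-D3(BJ)/def2-SVP. From B3LYP/def2-SVP to B3LYP-D3(BJ)/def2-SVP this step's barrier goes from 22.3 kcal/mol to 23.2 kcal/mol: by +0.9 kcal/mol. Its class, 502 steps computed alike, has a median of -1.2 kcal/mol for that change, with eight of ten from -2.9 kcal/mol to +0.6 kcal/mol: this step lies over the upper end of that span. In eight of ten or more of these steps the class's median, added to the barrier at B3LYP/def2-SVP, gave the barrier at B3LYP-D3(BJ)/def2-SVP to within 1.8 kcal/mol: on a next step of the class computed alike allow for that much. Held against this step: the sum, 21.1 kcal/mol, lies 2.1 kcal/mol from the barrier at B3LYP-D3(BJ)/def2-SVP, 23.2 kcal/mol: outside the allowance.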